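`N#Cc1ccc([N:1]=[N+:8]=[N-:3])cc1.CO[C:2](C)=[CH2:5]`

The ring in which the bonds change at the saddle point has five reacting atoms, N1, N8 and N3 of the azide and C2 and C5 of the alkene, in the step `N#Cc1ccc([N:1]=[N+:8]=[N-:3])cc1.CO[C:2](C)=[CH2:5]>>CO[C@@:2]1(C)[N:3]=[N:8][N:1](c2ccc(C#N)cc2)[CH2:5]1`. N1 carries the aryl ring with its cyano group, C2 carries the methoxy and methyl groups, and C5 is the methylene end. Two bonds form, N1-C5 and N3-C2. N1-N8 drops to a single bond, and so does C5-C2. The step drawn here, read from left to right, is a 1,3-dipolar cycloaddition of an azide to an alkene.

The saddle point and the minima on both sides were optimised at B3LYP-D3(BJ)/def2-SVP, and every other level discussed here is a single point on those geometries. How high is the barrier at the level of the geometry, and what reaction energy goes with it? How far does each number differ at the other levels? The discussion covers this one saddle point and its two sides, and the choice among levels remains open.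

In what follows, the level is B3LYP-D3(BJ)/def2-SVP in the gas phase, the energies are given in electronic energy and a barrier is counted from the separated molecules, unless something else is named. The optimisation level itself returns a barrier of 19.0 kcal/mol above the separated molecules, in electronic energy at B3LYP-D3(BJ)/def2-SVP in the gas phase. For the overall step it gives a reaction energy that comes to -26.1 kcal/mol between the separate, relaxed molecules of the two sides, in electronic energy at B3LYP-D3(BJ)/def2-SVP in the gas phase.

The first single point to consider is B3LYP-D3(BJ)/def2-TZVP. The calculation there arrives at a barrier of 22.7 kcal/mol above the separated molecules, in electronic energy at B3LYP-D3(BJ)/def2-TZVP//B3LYP-D3(BJ)/def2-SVP in the gas phase. The same step then carries a reaction energy that comes to -19.6 kcal/mol between the separate, relaxed molecules of the two sides, in electronic energy at B3LYP-D3(BJ)/def2-TZVP//B3LYP-D3(BJ)/def2-SVP in the gas phase. Set against B3LYP-D3(BJ)/def2-SVP, B3LYP-D3(BJ)/def2-TZVP//B3LYP-D3(BJ)/def2-SVP raises the barrier, counted from the separated molecules, by 3.7 kcal/mol; both barriers are in electronic energy in the gas phase.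

A different functional and basis set enter with M06-2X/6-31G(d). This single point assigns the step a barrier of 23.3 kcal/mol above the separated molecules, in electronic energy at M06-2X/6-31G(d)//B3LYP-D3(BJ)/def2-SVP in the gas phase. Its energy balance is a reaction energy that comes to -33.1 kcal/mol between the separate, relaxed molecules of the two sides, in electronic energy at M06-2X/6-31G(d)//B3LYP-D3(BJ)/def2-SVP in the gas phase. Set against B3LYP-D3(BJ)/def2-SVP, M06-2X/6-31G(d)//B3LYP-D3(BJ)/def2-SVP raises the barrier, counted from the separated molecules, by 4.3 kcal/mol; both barriers are in electronic energy in the gas phase.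

Two further levels share one functional and differ in basis set. The first of this pair yields a barrier of 24.8 kcal/mol above the separated molecules, in electronic energy at ωB97X-D/6-311+G(d,p)//B3LYP-D3(BJ)/def2-SVP in the gas phase. Its balance for the step is a reaction energy that comes to -29.7 kcal/mol between the separate, relaxed molecules of the two sides, in electronic energy at ωB97X-D/6-311+G(d,p)//B3LYP-D3(BJ)/def2-SVP in the gas phase. Set against B3LYP-D3(BJ)/def2-SVP, ωB97X-D/6-311+G(d,p)//B3LYP-D3(BJ)/def2-SVP raises the barrier, counted from the separated molecules, by 5.8 kcal/mol; both barriers are in electronic energy in the gas phase. The second of the pair yields a barrier of 27.9 kcal/mol above the separated molecules, in electronic energy at ωB97X-D/def2-TZVP//B3LYP-D3(BJ)/def2-SVP in the gas phase. Beside it stands a reaction energy that comes to -26.2 kcal/mol between the separate, relaxed molecules of the two sides, in electronic energy at ωB97X-D/def2-TZVP//B3LYP-D3(BJ)/def2-SVP in the gas phase. Set against B3LYP-D3(BJ)/def2-SVP, ωB97X-D/def2-TZVP//B3LYP-D3(BJ)/def2-SVP raises the barrier, counted from the separated molecules, by 8.9 kcal/mol; both barriers are in electronic energy in the gas phase.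

One level remains, ωB97M-V/def2-TZVP. The saddle point here comes out with a barrier of 26.3 kcal/mol above the separated molecules, in electronic energy at ωB97M-V/def2-TZVP//B3LYP-D3(BJ)/def2-SVP in the gas phase. The two sides of the step are separated by a reaction energy that comes to -29.0 kcal/mol between the separate, relaxed molecules of the two sides, in electronic energy at ωB97M-V/def2-TZVP//B3LYP-D3(BJ)/def2-SVP in the gas phase. Set against B3LYP-D3(BJ)/def2-SVP, ωB97M-V/def2-TZVP//B3LYP-D3(BJ)/def2-SVP raises the barrier, counted from the separated molecules, by 7.3 kcal/mol; both barriers are in electronic energy in the gas phase.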